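Begin with the drawing and trust nothing beyond it: `O=[N+]([O-])c1cccc([N:1]=[N+:2]=[N-:7])c1.C[C:5]#[C:3]c1ccoc1>>C[c:5]1[n:7][n:2][n:1](-c2cccc([N+](=O)[O-])c2)[c:3]1-c1ccoc1`. Take the labels one at a time. N1 is the azide nitrogen bonded to the benzene ring, and that ring carries a nitro group meta to the azide. N2 is the middle nitrogen, formally positive, bonded to N1 and N7. N7 is the terminal nitrogen, formally negative, and it carries no group at all. On the other partner, C3 and C5 are the two carbons of the triple bond. C3 carries a furan ring, attached through a ring carbon that is not bonded to the ring oxygen. C5 carries a methyl group.

The step drawn here, read from left to right, is a 1,3-dipolar cycloaddition of an azide to an alkyne.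

Two bonds form: N1-C3 joins the aryl-bearing nitrogen to the furan-bearing carbon, and N7-C5 joins the bare nitrogen to the methyl-bearing carbon. A ring then closes through N1, N2, N7, C5 and C3, so the benzene ring on N1 and the furan ring on C3 stand on neighbouring ring atoms in the drawn product.

A sceptic accepts no number until its terms are stated. The level is B3LYP-D3(BJ)/def2-SVP in the gas phase, the energies are given in electronic energy and a barrier is counted from the complex of the two partners, unless something else is named. Bond orders are Wiberg bond orders in the IAO basis.

Take N1-C3 and N7-C5, the two bonds that the drawing demands: how long are they on the climb, and what bond order do they carry? At 25% of the stretch of the path in which the bonds change, the electronic energy at B3LYP-D3(BJ)/def2-SVP in the gas phase is 23.5 kcal/mol above the complex of the two partners, with N1-C3 at 2.35 Å (bond order 0.19), N7-C5 at 2.09 Å (0.33).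

Where does the transition state lie? 26% of the stretch of the path in which the bonds change lies before the transition state.

How high is the barrier? The calculation gives a barrier that comes to 23.5 kcal/mol above the complex of the two partners, in electronic energy at B3LYP-D3(BJ)/def2-SVP in the gas phase. Beside it stands a barrier that comes to 27.5 kcal/mol above the complex of the two partners, in electronic energy at ωB97M-V/def2-TZVP//B3LYP-D3(BJ)/def2-SVP in the gas phase.

How far have the two forming bonds come at the transition state? At the transition state the two forming bonds stand, on average, at 22% of their change in bond order; under 40% counts as early and over 60% as late, so it is early; the per cent of the stretch measures something else, the place on the way. The path has a single stage.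

Now go on along the path. Look again at C3, with its furan ring, and at C5, with its methyl group: what lengths and bond orders do N1-C3 and N7-C5 show further along? At 73% of the stretch of the path in which the bonds change, the electronic energy at B3LYP-D3(BJ)/def2-SVP in the gas phase is 11.3 kcal/mol below the complex of the two partners, with N1-C3 at 1.83 Å (bond order 0.77), N7-C5 at 1.45 Å (1.10).

At 73% of that stretch the path is not yet at its end: the energy there lies 44.9 kcal/mol above the minimum at the product end of the path. For the step as a whole, the calculation finds a reaction energy that comes to -56.2 kcal/mol between the minima at the two ends of the path, in electronic energy at B3LYP-D3(BJ)/def2-SVP in the gas phase.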